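In `CC(C)(c1ccc(Cl)cc1)[C:3]#[CH:4].Cl[B:9](Cl)[Cl:7]>>CC(C)(c1ccc(Cl)cc1)/[C:3](=[CH:4]/[B:9](Cl)Cl)[Cl:7]`, the bonds to make are C4-B9 and C3-Cl7, and the bond to break is B9-Cl7. The step drawn here, read from left to right, is a haloboration of an alkyne, boron and the halogen adding to one side over four centres. The left side holds two separate molecules. One is the terminal alkyne `[CH:4]#[C:3]C(C)(C)c1ccc(Cl)cc1`, in which a triple bond joins C3 and C4. C4 is the end carbon and carries the one alkyne hydrogen. C3 is the inner alkyne carbon, and its other neighbour is a quaternary carbon with two methyl groups and a para-chlorophenyl ring on it. The second molecule is boron trichloride, `Cl[B:9](Cl)[Cl:7]`, with three chlorines on B9. Cl7 is the one of these three that ends up on carbon. The right side holds a single molecule, `CC(C)(/[C:3]([Cl:7])=[CH:4]/[B:9](Cl)Cl)c1ccc(Cl)cc1`. In it, B9 has two chlorines and C4 as its three neighbours, and C3 has Cl7 in the place where the alkyne had nothing. C4-C3 is drawn triple in the alkyne and double in this product. Across that double bond, the drawing puts B9 and Cl7 cis to each other, which leaves the hydrogen on C4 cis to the quaternary carbon. The product is both an alkenyl dichloroborane and a vinyl chloride, with the boron on the end carbon and the new chlorine on the inner one. The class is one in which two molecules become one; a reaction energy here is the product side's energy less the reactant side's, taken between the separate, relaxed molecules of the two sides; the geometries, the harmonic frequencies and the energies all come from one level, B3LYP-D3(BJ)/def2-SVP in the gas phase; free energies are for ideal gases at 298.15 K, each species at 1 atm; the entropy term of a correction is minus that temperature times the change of entropy, so a loss of entropy gives it a plus sign. This step has an electronic reaction energy of -24.1 kcal/mol; in free energy it stands at -8.7 kcal/mol: a correction of +15.4 kcal/mol. +12.9 kcal/mol is the entropy term by itself: two freely moving molecules have become one, which trades translation and rotation for vibration; the remaining +2.5 kcal/mol of the correction comes from zero-point energy and thermal enthalpy. Whatever the class, over 30,148 computed steps in which two molecules become one, the largest with 28 non-hydrogen atoms, the median of the corrections is +18.1 kcal/mol and four in five fall between +16.0 kcal/mol and +19.8 kcal/mol; for a step whose class is not counted, that gives the rule by the count of molecules: electronic reaction energy plus 18.1 kcal/mol, margin 2.1 kcal/mol. The margin is too narrow for some kinds of joining, though, whose correction is only about 15 kcal/mol. Taken by itself, this class has 87 counted steps with a median correction of +13.9 kcal/mol, and +12.8 kcal/mol to +15.1 kcal/mol holds four in five; this step's own correction lies over that range. The class's rule gives a further step's reaction energy in free energy as its electronic reaction energy plus 13.9 kcal/mol, and its margin is 1.2 kcal/mol (how far that range reaches from its median: at least four in five of the counted steps stay within that margin); a margin here is on the correction alone, not on the reaction energy's own accuracy. The rule by the count of molecules, worked on this step, gives -6.0 kcal/mol where the calculation has -8.7 kcal/mol: 2.7 kcal/mol apart, outside that rule's margin of 2.1 kcal/mol. By the class's rule the estimate is -24.1 kcal/mol plus 13.9 kcal/mol, or -10.2 kcal/mol: a gap of 1.5 kcal/mol to the computed -8.7 kcal/mol, outside that rule's margin of 1.2 kcal/mol; here the class's rule comes nearer.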